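Reading `C[Si](C)(C)[C:9]([CH:7]=[CH2:8])=[CH2:6].N#C/[CH:1]=[CH:3]/Cl>>C[Si](C)(C)[C:9]1=[CH:7][CH2:8][C@@H:3](Cl)[C@H:1](C#N)[CH2:6]1`, I need two new bonds: C8-C3 and C6-C1. C8-C7 drops to a single bond. C9-C6 drops to a single bond. C3-C1 drops to a single bond. C7-C9 rises to a double bond.

I check what sits where. The four-carbon chain runs C6, C9, C7, C8, and the trimethylsilyl group stands on C9. In the other molecule, the cyano group stands on C1 and the chlorine on C3. The labels pair the ends for me: C8 bonds to the chlorine-bearing carbon, and C6 bonds to the cyano-bearing carbon. The product is a six-membered ring that keeps the silyl group on its remaining double bond.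

As drawn, from left to right, this step is a Diels-Alder reaction.

I fix the geometry now. The saddle point and the minima on both sides were optimised at B3LYP-D3(BJ)/def2-SVP in gas phase. At that saddle point the reacting atoms form a ring of six atoms, and the shape is endo, with the cyano group as the reference.

Two questions stay open for me. How high is the barrier? How far does the number differ from level to level?

Unless something else is named, an energy here is an electronic energy at B3LYP-D3(BJ)/def2-SVP in the gas phase and a barrier is counted from the separated molecules.

Three other levels are on my list: M06-2X/6-31G(d), M06-2X/def2-TZVP and ωB97X-D/def2-TZVP. Each one is a single point on the geometries I already have. I take them in the order I just named them, and I begin with the shifts.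

From B3LYP-D3(BJ)/def2-SVP to M06-2X/6-31G(d)//B3LYP-D3(BJ)/def2-SVP the barrier, counted from the separated molecules, rises by 3.0 kcal/mol; both barriers are in electronic energy in the gas phase.

Next on my list, from B3LYP-D3(BJ)/def2-SVP to M06-2X/def2-TZVP//B3LYP-D3(BJ)/def2-SVP the barrier, counted from the separated molecules, rises by 6.7 kcal/mol; both barriers are in electronic energy in the gas phase.

For the last level, from B3LYP-D3(BJ)/def2-SVP to ωB97X-D/def2-TZVP//B3LYP-D3(BJ)/def2-SVP the barrier, counted from the separated molecules, rises by 8.8 kcal/mol; both barriers are in electronic energy in the gas phase.

Now I want the barriers themselves, level by level. In the calculation, the barrier in electronic energy above the separated molecules in the gas phase, always with the saddle point and the minima on both sides as optimised at B3LYP-D3(BJ)/def2-SVP, comes to 10.0 kcal/mol at B3LYP-D3(BJ)/def2-SVP, 13.0 kcal/mol at M06-2X/6-31G(d), 16.7 kcal/mol at M06-2X/def2-TZVP and 18.8 kcal/mol at ωB97X-D/def2-TZVP.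

One quantity is still open: how do the two ends of the step compare? I keep the same order of levels.

The calculation starts with a -50.2 kcal/mol reaction energy in electronic energy between the separate, relaxed molecules of the two sides at B3LYP-D3(BJ)/def2-SVP in the gas phase. Next stands a -55.7 kcal/mol reaction energy in electronic energy between the separate, relaxed molecules of the two sides at M06-2X/6-31G(d)//B3LYP-D3(BJ)/def2-SVP in the gas phase. Then comes a -49.3 kcal/mol reaction energy in electronic energy between the separate, relaxed molecules of the two sides at M06-2X/def2-TZVP//B3LYP-D3(BJ)/def2-SVP in the gas phase. My list closes with a -50.4 kcal/mol reaction energy in electronic energy between the separate, relaxed molecules of the two sides at ωB97X-D/def2-TZVP//B3LYP-D3(BJ)/def2-SVP in the gas phase.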